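In `C[Si](C)(C)[C:7](/[CH:5]=[N:2]/C)=[C:1](C)[CH3:4]>>C[Si](C)(C)/[C:7](=[CH:5]/[NH:2]C)[C:1](C)=[CH2:4]`, H4-N2 has to be made and H4-C4 has to be broken. The step drawn here, read from left to right, is a [1,5] sigmatropic shift of hydrogen from a methyl group, cis to the imine carbon and facing the lone pair of nitrogen, to the nitrogen of a 1-azadiene, giving a dienamine. The starting molecule has N2 double-bonded to C5, C5 joined to C7, and C7 double-bonded to C1. C1 carries two methyl groups, and C4 is the carbon of one of them. C7 bears a trimethylsilyl group, C5 bears one hydrogen, and N2 bears a methyl group beside its lone pair. The reacting atoms form a chain that runs C4, C1, C7, C5, N2, and H4 moves from one end of this chain to the other. Along the chain, C4-C1 rises to a double bond, C1-C7 drops to a single bond, C7-C5 rises to a double bond and C5-N2 drops to a single bond. In the product, N2 bears the former H4 and its methyl group, and C4 is a methylene end. Electronic energies in the gas phase, barriers from the reactant at its lowest located minimum; both levels on geometries from B3LYP-D3(BJ)/def2-SVP. At B3LYP-D3(BJ)/def2-SVP this step's barrier is 22.2 kcal/mol, at B3LYP-D3(BJ)/def2-TZVP 24.2 kcal/mol: a move by +2.0 kcal/mol. Computed alike, 193 steps of its class show a median move of +1.8 kcal/mol; eight of ten moves range from +1.5 kcal/mol to +2.7 kcal/mol: this step lies inside that span. The barrier at B3LYP-D3(BJ)/def2-TZVP of a next step computed alike is estimated by its barrier at B3LYP-D3(BJ)/def2-SVP with the class's median added, give or take 0.9 kcal/mol: eight of ten or more of the counted steps lay inside. Taken as it is, this step's barrier at B3LYP-D3(BJ)/def2-SVP misses the one at B3LYP-D3(BJ)/def2-TZVP by 2.0 kcal/mol; with the median added the sum reads 24.0 kcal/mol and misses by 0.2 kcal/mol: within the allowance. This step belongs to the 193 steps counted.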